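Groups at the reacting atoms, as drawn. In `CN(c1ccccc1)[C:3]#[N:4]` the cyano carbon C3 carries an amine nitrogen, which bears a methyl group and a phenyl group, and the cyano nitrogen N4 is terminal. In `[CH:8]#[N+:1][NH-:5]` the chain runs C8, N1, N5: C8 is a terminal carbon with one hydrogen, triple-bonded to N1, which has the formal plus charge, and N5 is the end nitrogen, with one hydrogen and the formal minus charge. The whole step: `[CH:8]#[N+:1][NH-:5].CN(c1ccccc1)[C:3]#[N:4]>>CN(c1ccccc1)[c:3]1[nH:5][n:1][cH:8][n:4]1`. The step drawn here, read from left to right, is a 1,3-dipolar cycloaddition of a nitrile imine to a cyano group. Two bonds form: C8-N4 joins the carbon end of the nitrile imine to the cyano nitrogen, and N5-C3 joins its nitrogen end to the cyano carbon. At the saddle point the reacting atoms form a ring of five atoms. C8-N1 and N4-C3 are both drawn triple on the left; in `CN(c1ccccc1)[c:3]1[nH:5][n:1][cH:8][n:4]1` each is a bond of a neutral triazole ring, and the two formal charges are gone. Each barrier stands above the separated molecules; the structures are the gas-phase ones throughout, and a solvent model is laid on them in single-point calculations; every barrier here is an electronic energy at B3LYP-D3(BJ)/def2-SVP. This step has a barrier of 6.7 kcal/mol in the gas phase and one of 11.4 kcal/mol in a conductor-like polarizable continuum model of acetonitrile: a change of +4.7 kcal/mol. Across the 48 steps counted in this class, a median shift of +3.7 kcal/mol is found, and a span of +2.2 kcal/mol to +4.7 kcal/mol for eight of ten; this step is one of the counted; it lies at the upper edge of that span. With a further step of the class in view, the class's rule gives that step's barrier in the conductor-like model of acetonitrile as the one in the gas phase plus 3.7 kcal/mol; the margin on that is 1.5 kcal/mol (so far does the span reach from its median); the margin is on the shift alone, not on how true the continuum model is. On the present step 6.7 kcal/mol plus 3.7 kcal/mol comes out at 10.4 kcal/mol, while the conductor-like model of acetonitrile gives 11.4 kcal/mol, a distance of 1.0 kcal/mol, inside the margin; without the 3.7 kcal/mol of the rule the gap is 4.7 kcal/mol.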